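Student: What has to be made and broken in `[H]/N=[C:4](\[NH2:6])[CH:9](O)[C:1](C)=[CH2:7]>>C[C:1]([CH3:7])=[CH:9]O.N=[C:4]=[NH:6]`?

Tutor: Start with the three bonds that appear or vanish: C7-H6 forms, N6-H6 breaks and C9-C4 breaks. The steps of one class all share one pattern of changing bonds between the same elements; in this step a carbon-hydrogen bond forms, a carbon-carbon bond breaks, a hydrogen-nitrogen bond breaks, a carbon-carbon single bond becomes a double bond, a carbon-nitrogen single bond becomes a double bond and a carbon-carbon double bond becomes a single bond; the members are steps that start from one molecule, taken from two public data sets and computed anew. Of a structure only the changing bonds, and which of them have an atom in common, decide on membership; 10 non-hydrogen atoms is the largest member's size.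

Now look at the one reactant, `[H]/N=[C:4](\[NH2:6])[CH:9](O)[C:1](=[CH2:7])C`, an amidine. C4 carries two nitrogens: an imine nitrogen, which bears one hydrogen, and the amino nitrogen N6, which bears H6 and a second hydrogen. The third neighbour of C4 is C9, and C9 carries a hydroxyl group, one hydrogen and C1. C1 carries a methyl group and is joined by a double bond to C7, a methylene end. H6 is bonded to N6 in the reactant and to C7 in the product. Around the same atoms, C4-N6 rises to a double bond, C9-C1 rises to a double bond and C1-C7 drops to a single bond. At the saddle point the reacting atoms H6, N6, C4, C9, C1 and C7 form a ring of six atoms. The new molecules are two. One is the carbodiimide `N=[C:4]=[NH:6]`, where C4 is double-bonded to both nitrogens and N6 bears one hydrogen. The other is the enol `C[C:1]([CH3:7])=[CH:9]O`, where a double bond joins C9 to C1 and C1 bears two methyl groups, one of them C7 with the former H6 as its third hydrogen.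

Measured from the minimum at the reactant end of the path, the two barriers share one level, B3LYP-D3(BJ)/def2-SVP, which also gave geometries and harmonic frequencies; the gas counts as ideal, 1 atm, 298.15 K; in this class one molecule passes through the saddle point. To reach a free energy of activation the electronic barrier is corrected for zero-point energy, for thermal enthalpy and, through minus the temperature times its change, for entropy. A correction of -2.3 kcal/mol leads from this step's barrier of 51.1 kcal/mol in electronic energy to 48.8 kcal/mol in free energy. In the 44 steps counted for this class the median correction is -4.2 kcal/mol, four in five from -5.0 kcal/mol to -2.7 kcal/mol; this step's correction lies over that range. A margin of 1.5 kcal/mol around the electronic barrier less 4.2 kcal/mol took in at least four in five of these steps: keep it for a further step. Tried on this step: 51.1 kcal/mol with 4.2 kcal/mol taken off comes to 46.9 kcal/mol; the calculation gives 48.8 kcal/mol: 1.9 kcal/mol off, outside the margin.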